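`COC(OC)[C:7](=[C:1]=[O:4])[C:9](C)=[O:3].CO[C:2]#[CH:5]>>COC(OC)[c:7]1[c:1](=[O:4])[c:2](OC)[cH:5][o:3][c:9]1C`

`COC(OC)[C:7](=[C:1]=[O:4])[C:9](C)=[O:3].C[C:2]#[CH:5]>>COC(OC)[c:7]1[c:1](=[O:4])[c:2](C)[cH:5][o:3][c:9]1C`

The two reactions shown share their class: either one, taken from left to right as drawn, is a [4+2] cycloaddition of an alpha-oxoketene with an alkyne to a 4H-pyran-4-one.

The two structures differ in one group: the alkyne carbon C2 bears a methoxy group in the methoxy member and a methyl group in the methyl member. On the left-hand side of each reaction stand two separate molecules, an alpha-oxoketene and a terminal alkyne. In the alpha-oxoketene, C7 is double-bonded to C1 and C1 is double-bonded to O4; C7 also bears a dimethoxymethyl group and the acetyl carbon C9, whose double bond goes to O3. In the alkyne, C2 is triply bonded to C5, which carries a hydrogen atom. The right-hand side of each reaction is one molecule, built around a six-membered ring that holds one oxygen atom. Two bonds form, O3-C5 and C1-C2, and they close the ring through C7, C1, C2, C5, O3 and C9. C9-C7 rises to a double bond. O3-C9 and C7-C1 each drop to a single bond. C5-C2, a triple bond on the left-hand side, is a double bond on the right-hand side. The changed group is bonded to C2 on both sides, and C2 is itself an atom whose bonds change: it is one end of the new C1-C2 bond and one end of C5-C2.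

Gas phase and electronic energy are common to the four reaction energies; one definition serves both members: right-hand side less left-hand side, taken between the separate, relaxed molecules of the two sides; reactants and products keep the structures optimised at B3LYP-D3(BJ)/def2-SVP, at whichever level their energy is computed; two reaction energies within 1.0 kcal/mol of each other are too close to call; otherwise the more negative one is named as the lower.

At M06-2X/def2-TZVP the methoxy member shows a reaction energy of -60.2 kcal/mol, the methyl member one of -56.9 kcal/mol, so that the methoxy member lies 3.3 kcal/mol lower.

Taken at ωB97M-V/def2-TZVP, the reaction energy is -60.6 kcal/mol in the methoxy member's case and -57.5 kcal/mol in the methyl member's; the two differ by 3.1 kcal/mol, with the methoxy member the lower.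

Run the methyl member's reaction forwards and the methoxy member's backwards, on paper: the energy of that exchange is the methyl member's reaction energy less the methoxy member's.

The shifts from M06-2X/def2-TZVP to ωB97M-V/def2-TZVP are -0.4 kcal/mol (the methoxy member) and -0.6 kcal/mol (the methyl member); the difference reads +3.3 kcal/mol at M06-2X/def2-TZVP and +3.1 kcal/mol at ωB97M-V/def2-TZVP and so changes by 0.2 kcal/mol.

In this class, where 335 pairs of 231 reactions are counted, 0.3 kcal/mol is the median size of a difference's change, 0.5 kcal/mol that of a reaction energy's shift; in eight pairs out of ten the change is 0.6 kcal/mol or less; a lower member is named at M06-2X/def2-TZVP in 215 pairs; at ωB97M-V/def2-TZVP that member stays lower in 203, gives way in none, and the call is too close in 12; this pair is one of the pairs counted for the class.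

Given a further pair from this class, the difference at M06-2X/def2-TZVP is kept as the estimate at ωB97M-V/def2-TZVP, with 0.6 kcal/mol either way covering eight cases out of ten; the lower member stays the lower in 203 of 215 pairs that can be ranked; single reaction energies are shifted more, but less than twice as much: 0.5 kcal/mol against 0.3 kcal/mol in the median; agreement between the two settings is counted; the accuracy of either level is a separate matter.

This pair's own difference changes by 0.2 kcal/mol between the two settings, within the rule's 0.6 kcal/mol; at M06-2X/def2-TZVP as at ωB97M-V/def2-TZVP, the lower reaction energy belongs to the methoxy member.

How often such an estimate holds was counted on some computed cases of the class; for further cases it may hold less often.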